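Frontier orbital energies are the place to start on this step, written with its reacting atoms labelled: `CS(=O)(=O)[N:2]=[N+:6]=[N-:4].C/[CH:1]=[CH:5]\C>>CS(=O)(=O)[N:2]1[N:6]=[N:4][C@H:5](C)[C@@H:1]1C`.

As drawn, from left to right, this step is a 1,3-dipolar cycloaddition of an azide to an alkene.

Partner A is `CS(=O)(=O)[N:2]=[N+:6]=[N-:4]`, which bears N2, N4 and N6, and partner B is `C/[CH:1]=[CH:5]\C`, which bears C1 and C5. For partner A the calculation places the HOMO of partner A at -8.2 eV at B3LYP-D3(BJ)/def2-SVP and the LUMO of partner A at -2.1 eV at B3LYP-D3(BJ)/def2-SVP. Partner B has the HOMO of partner B at -6.6 eV at B3LYP-D3(BJ)/def2-SVP and the LUMO of partner B at 0.7 eV at B3LYP-D3(BJ)/def2-SVP. Which of the two pairings of an occupied with an empty orbital lies closer? The gap from the HOMO of partner B to the LUMO of partner A at B3LYP-D3(BJ)/def2-SVP, 4.5 eV, is smaller than the gap from the HOMO of partner A to the LUMO of partner B at B3LYP-D3(BJ)/def2-SVP, 8.9 eV.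

Which bonds have to change to turn these structures into the product? Along the azide chain, N2 carries the methylsulfonyl group, N6 stands in the middle and N4 is the free end. Each of the alkene carbons C1 and C5 carries one methyl group. Two bonds form, N2-C1 and N4-C5. The product ring holds five atoms: N2, N6, N4, C5 and C1. C1-C5 drops to a single bond, and N2-N6 drops to a single bond as well.

How long are the new bonds at the saddle point? The optimised structure has 2.26 Å for N2-C1 and 2.12 Å for N4-C5 at the transition state. The finished ring has N2-C1 at 1.48 Å at the product end of the path and N4-C5 at 1.49 Å.

What motion carries the system across? The saddle point has a single imaginary frequency of 346i cm-1. N2-C1 makes up 38% of the stretching of the two forming bonds in the imaginary mode, and N4-C5 makes up 62% of the stretching of the two forming bonds in the imaginary mode.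

How far has the bonding itself changed by then? For this question, the charges are IAO charges and the bond orders are of Wiberg's kind, in the IAO basis, at B3LYP-D3(BJ)/def2-SVP. The bond order of N2-C1 at the transition state, 0.27, is smaller than that of N4-C5, 0.36. N2-C1 has covered 28% of the way to its product bond order at the transition state, and N4-C5 has covered 37% of the way to its product bond order. The bonds already present in the partners stand at N2-N6 with a bond order of 1.35, C1-C5 with a bond order of 1.52 and N6-N4 with a bond order of 2.13. Where does this place the saddle point between the two ends? On average the two forming bonds stand at 33% of their change in bond order, and the saddle point is early. The path runs in one stage, with a synchronicity of 0.86 at the transition state.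

Which partner gives electrons on the way there? Partner B has given up 0.17 e of charge at the transition state, and partner A has taken up 0.17 e of charge at the transition state.

What does it cost to bend each partner into shape? From here on, energies are given in electronic energy at ωB97M-V/def2-TZVP//B3LYP-D3(BJ)/def2-SVP in the gas phase and a barrier is counted from the separated molecules, unless something else is named. The electronic distortion energy of partner A at B3LYP-D3(BJ)/def2-SVP in the gas phase, 25.8 kcal/mol, is larger than that of partner B, 7.3 kcal/mol. Against this bending stands an electronic interaction energy of -22.2 kcal/mol between the two distorted partners at the transition state at B3LYP-D3(BJ)/def2-SVP in the gas phase. The 25.8 kcal/mol of electronic energy to distort partner A, the 7.3 kcal/mol of electronic energy to distort partner B and the electronic interaction energy of -22.2 kcal/mol between them add up to the barrier of 10.9 kcal/mol in electronic energy above the separated molecules at B3LYP-D3(BJ)/def2-SVP in the gas phase.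

How high is the climb, then, at the level named for this text? The calculation arrives at a barrier that comes to 18.0 kcal/mol in electronic energy above the separated molecules at ωB97M-V/def2-TZVP//B3LYP-D3(BJ)/def2-SVP in the gas phase.

And where does the step end? The ring product lies at a reaction energy that comes to -32.5 kcal/mol in electronic energy between the separate, relaxed molecules of the two sides at ωB97M-V/def2-TZVP//B3LYP-D3(BJ)/def2-SVP in the gas phase.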